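`CNC(=O)[C@H:8]([CH3:3])[N+:5](C)(C)[O-:7]`

H3-O7 has to form, and H3-C3 and C8-N5 have to break, in the reaction as drawn: `CNC(=O)[C@H:8]([CH3:3])[N+:5](C)(C)[O-:7]>>CNC(=O)[CH:8]=[CH2:3].C[N:5](C)[OH:7]`. As drawn, from left to right, this step is a Cope elimination.

The reactant, `CNC(=O)[C@H:8]([CH3:3])[N+:5](C)(C)[O-:7]`, is an amine oxide. N5 is bonded to two methyl groups, to O7 and to C8, and carries the formal positive charge, while O7 carries the formal negative charge. C8 is a stereocentre as drawn: its four substituents are N5, a hydrogen atom, the methyl carbon C3 and the carbonyl carbon of a methylamide group. H3 is one of the three hydrogen atoms on C3, and the chain from O7 to H3 runs through N5, C8 and C3. In the step, H3 passes from C3 to O7: H3-O7 forms and H3-C3 breaks. C8-N5 also breaks, which separates the reactant into two molecules, and C3-C8 rises to a double bond. One product, `[CH2:3]=[CH:8]C(=O)NC`, has a methylene end at C3 and the methylamide group on C8, which is no longer a stereocentre. The other, `C[N:5](C)[OH:7]`, is a hydroxylamine with two methyl groups on N5, the former H3 on O7 and no formal charge.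

Each barrier stands above the reactant at its lowest located minimum; nothing was optimised in a solvent model: the gas-phase geometries are kept, and the energy in such a model is computed on them as they are; every barrier here is an electronic energy at B3LYP-D3(BJ)/def2-SVP. For this step the calculation gives a barrier of 22.5 kcal/mol in the gas phase and of 25.6 kcal/mol in a conductor-like polarizable continuum model of acetonitrile; that makes a shift of +3.1 kcal/mol. In the class as counted, 73 steps, the barrier shifts by a median of +4.5 kcal/mol, in eight of ten steps by +2.5 kcal/mol to +5.5 kcal/mol; this step, itself counted, lies within that span. If a further step of this class is in question, add 4.5 kcal/mol to its barrier in the gas phase to estimate the one in the conductor-like model of acetonitrile, in most cases within 2.0 kcal/mol, the span's greatest distance from the median; the margin is as wide as the shift scatters in the class and says nothing of a model's accuracy. On the present step 22.5 kcal/mol plus 4.5 kcal/mol comes out at 27.0 kcal/mol; in the conductor-like model of acetonitrile the calculation finds 25.6 kcal/mol; the gap, 1.4 kcal/mol, lies inside the margin; the barrier in the gas phase, left as it is, lies 3.1 kcal/mol from the value computed in the conductor-like model of acetonitrile.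

How often such an estimate holds was counted on some computed cases of the class; for further cases it may hold less often.

B3LYP-D3(BJ)/def2-SVP puts this step's gas-phase barrier too low: on the same geometries ωB97M-V/def2-TZVP gives 31.6 kcal/mol.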